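`[F:3][C:2][F:8].CC(C)(CC#N)[C:9]#[CH:4]>>CC(C)(CC#N)[C:9]1=[CH:4][C:2]1([F:3])[F:8]`

`[F:3][C:2][F:8].CC(C)(c1ccccc1)[C:9]#[CH:4]>>CC(C)(c1ccccc1)[C:9]1=[CH:4][C:2]1([F:3])[F:8]`

The pair shown is made of two reactions of a single class: each time, from left to right as drawn, an addition of a singlet carbene to an alkyne (a cyclopropene forms).

In both members the left-hand side holds the same carbene, C2 with its two fluorines F3 and F8, beside a terminal alkyne whose triple bond runs between C4, the end carbon with its hydrogen, and C9. The right-hand side of each is a single molecule. It holds a three-membered ring of carbons, with the two fluorines on one ring corner. C2 is bonded to both alkyne carbons there: C2-C4 and C2-C9 are the two new bonds. C4-C9, a triple bond on the left-hand side, is a double bond in the ring on the right-hand side. No bond between two atoms is lost. C9 carries a quaternary carbon with two methyl groups. That quaternary carbon also holds the one group that is changed: a cyanomethyl group in the cyanomethyl member, a phenyl group in the phenyl member. The changed group stands on no atom whose bonds change, but on a neighbour of one: the quaternary carbon lies between it and C9, on the left-hand side and the right-hand side alike, and C4 lies one atom beyond C9.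

Only the medium changes; the reaction energies stay electronic and at B3LYP-D3(BJ)/def2-SVP; the same structures, those optimised in the gas phase, are used in both media; two reaction energies within 1.0 kcal/mol of each other are too close to call; otherwise the more negative one is named as the lower; right-hand side less left-hand side, taken between the separate, relaxed molecules of the two sides: that is either member's reaction energy. The cyanomethyl member has a reaction energy of -57.1 kcal/mol in the gas phase, the phenyl member one of -58.6 kcal/mol, so that the phenyl member lies 1.5 kcal/mol lower. The reaction energies in a conductor-like polarizable continuum model of acetonitrile are -57.7 kcal/mol (the cyanomethyl member) and -58.2 kcal/mol (the phenyl member); with a difference of 0.5 kcal/mol no lower member is named. The difference, the phenyl member's reaction energy less the cyanomethyl member's, is itself a reaction energy: that of a formal exchange, the phenyl member's reaction run forwards and the cyanomethyl member's run backwards. From the gas phase to the conductor-like model of acetonitrile, -0.6 kcal/mol is the shift of the cyanomethyl member's reaction energy and +0.4 kcal/mol that of the phenyl member's: the difference goes from -1.5 kcal/mol to -0.5 kcal/mol, a change of 1.0 kcal/mol. For 249 counted pairs from 147 reactions of the class, a reaction energy shifts by 0.4 kcal/mol in the median, a difference by 0.3 kcal/mol (sizes only); eight in ten differences change by 0.8 kcal/mol at most; ranking is possible in the gas phase for 101 pairs: in the conductor-like model of acetonitrile the ranking comes out the same in 77, opposite in none, too close to call in 24; this pair is one of the pairs counted for the class. If a further pair from the class is to be judged, no correction is applied: the difference in the gas phase is taken over in the conductor-like model of acetonitrile, and eight times out of ten that misses by 0.8 kcal/mol or less; in 77 of the 101 ranked pairs the lower member stays the same; a difference changes by 0.3 kcal/mol in the median, a reaction energy on its own shifts by 0.4 kcal/mol: more, though not twice as much; the accuracy of the continuum model is not what these counts test. In this pair the difference changes by 1.0 kcal/mol, outside the rule's 0.8 kcal/mol; the phenyl member lies lower in the gas phase, while in the conductor-like model of acetonitrile no lower member can be named.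

How often such an estimate holds was counted on some computed cases of the class; for further cases it may hold less often.

On the same geometries the more reliable ωB97M-V/def2-TZVP gives gas-phase reaction energies of -50.3 kcal/mol for the cyanomethyl member and -51.0 kcal/mol for the phenyl member.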